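`C[O:3][C:1]Cl.CCC[SiH:9](C)C`

How far has each bond around C1 travelled by the time this step reaches its saddle point? We put the reaction on the board: `C[O:3][C:1]Cl.CCC[SiH:9](C)C>>CCC[Si:9](C)(C)[C@H:1](Cl)[O:3]C`. As drawn, from left to right, this step is an insertion of a singlet carbene into the Si-H bond of a hydrosilane. Partner A is `C[O:3][C:1]Cl`, which bears C1 and O3, and partner B is `CCC[SiH:9](C)C`, which bears H9 and Si9.

Let us read the drawing slowly. C1 carries chlorine and the methoxy oxygen O3, and these are its only two neighbours. Si9 carries two methyl groups, a propyl group and H9. On the right-hand side C1 holds silicon and hydrogen as well, so two bonds form, C1-Si9 and C1-H9, and one breaks, Si9-H9. That leaves us several open questions. Where does H9 stand between silicon and carbon at the saddle point? Which of the two new bonds has come further? Which way does charge move? And what does it cost to bring each partner into shape?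

We take the geometry to begin with. In the relaxed partner B, the calculation has an Si9-H9 distance of 1.50 Å at the reactant end of the path. At the saddle point the optimised structure has C1-Si9 at 2.20 Å and C1-H9 at 1.74 Å and Si9-H9 at 1.57 Å at the transition state.

Distances alone leave progress open, so we add a convention: by bond order is meant the Wiberg bond order in the IAO basis, by charge the IAO charge. On the two new bonds, the bond order of C1-Si9 at the transition state, 0.40, is larger than that of C1-H9, 0.32. At the transition state, C1-Si9 is further along than C1-H9. And the bond that breaks? Si9-H9 has made 36% of its change in bond order at the transition state. Looking at all three, on average the three forming and breaking bonds stand at 40% of their change in bond order, and the saddle point is early. The path runs in one stage.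

Now the charge. Partner B has given up 0.13 e of charge at the transition state.

Energies come last on our board. What follows is electronic energy at B3LYP-D3(BJ)/def2-SVP in the gas phase, with each barrier counted from the separated molecules, wherever nothing else is named. Which partner pays for the bending? Here the electronic distortion energy of partner A at B3LYP-D3(BJ)/def2-SVP in the gas phase, 3.5 kcal/mol, is smaller than that of partner B, 8.9 kcal/mol. How high is the climb, then? In the calculation, the 3.5 kcal/mol of electronic energy to distort partner A, the 8.9 kcal/mol of electronic energy to distort partner B and the electronic interaction energy of -6.5 kcal/mol between them add up to the barrier of 5.9 kcal/mol in electronic energy above the separated molecules at B3LYP-D3(BJ)/def2-SVP in the gas phase. Where does the step end? The calculation gives a -66.1 kcal/mol reaction energy at B3LYP-D3(BJ)/def2-SVP in the gas phase, in electronic energy, between the separate, relaxed molecules of the two sides.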